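I look at the drawing: `COc1ccc([C@](C)(c2nc(N3CCCC3)nc3ccccc23)[OH:3])cc1.CC(C)[C:2](=O)[n+:9]1ccc(N2CCCC2)cc1.C[C:8](=O)[O-:7]>>COc1ccc([C@](C)(c2nc(N3CCCC3)nc3ccccc23)[O:3][C:2](=O)C(C)C)cc1.C[C:8](=O)[OH:7].c1c[n:9]ccc1N1CCCC1`. The forecaster had the drawings, the bonds that change, the method and what was asked, and no number.

The forecaster pictured the alcohol attacking C2 while the acetate removed H3. I take that picture and go on with its reasoning. The forecaster reasoned that in the gas phase the ions would lie as a tightly bound pair. It reasoned that reaching the transition state would give up part of that attraction. The forecaster argued that the pyrrolidine ring should make C2 less electrophilic. It expected the isobutyryl branch to shield C2. It expected the methyl, the anisyl ring and the quinazoline on the carbinol carbon to hinder O3 further.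

I write down the other side too. The forecaster reasoned that acetate in the gas phase would be a strong base and would make O3 more nucleophilic as the proton shifted. It thought that neutralising the charges within the ion pair would give a strong driving force. The forecaster inferred a barrier from the balance of these factors.

Next, the geometry. The forecaster expected O3-C2 in the transition structure to be long beside a finished ester bond but within bonding range. It reasoned that the hindrance would keep the nucleophile at a distance. The forecaster thought that acetate would be a good base here. It thought that the developing positive charge on O3 would acidify the hydroxyl group. The forecaster expected O3-H3 to be stretched and the proton to be partly moved, since O3 would be only partly bonded to C2.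

Now the calculation. The change drawn is an acyl transfer from an acyl pyridinium ion to an alcohol, with a carboxylate taking the proton. Behind both geometries and energies stands OrbMol v2 (a neural network potential). The potential imitates ωB97M-V with def2-TZVPD. A small network taught on like steps at the potential's target DFT level adjusted the electronic energies and left the geometries unchanged. For what comes, the scale is gas-phase electronic energy, from the reactant-side minimum; at the start of the path the molecules lie together as a single complex.

How high is the step? The calculation gives an 18.1 kcal/mol barrier. The blind guess of 13.0 kcal/mol for the barrier was 5.1 kcal/mol too low. The reaction as a whole has a -13.0 kcal/mol reaction energy, between the minima at either end, where the products stay together as one complex. Only one starting arrangement and conformer of the partners was followed.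

I turn to the bonds, and a word comes first: GFN2-xTB yielded the Wiberg bond orders. I read the drawing again. C2 is the carbonyl carbon, bonded to N9 of the ring. O7 carries the negative charge of the acetate, and N9 carries the positive charge of the ring. As drawn, O3-C2 and H3-O7 form, and C2-N9 and O3-H3 break.

I begin at the ring. I find C2-N9 at 1.46 Å at the reactant end. Then comes C2-N9 measuring 1.56 Å at the saddle, with a bond order of 0.78 for C2-N9.

Now the acetate. I find H3-O7 of length 1.09 Å in the transition state, with a bond order of 0.58 for H3-O7. The acetic acid in the products has H3-O7 measuring 0.98 Å at the path's product end. On the acetate carbon I note a bond order of 1.25 for C8-O7 in the transition structure.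

On to the ester bond. The optimised structure has O3-C2 at 1.92 Å at the saddle. The guess of 1.75 Å for O3-C2 proved 0.17 Å too short. The same picture shows a bond order of 0.40 for O3-C2. The ester has O3-C2 measuring 1.35 Å at the product end of the path.

One bond remains, the hydroxyl group's own. I note a bond order of 0.24 for O3-H3 in the transition structure. I also find O3-H3 of length 1.00 Å at the path's start. Beside it stands O3-H3 measuring 1.38 Å in the transition state. The forecast of 1.15 Å for O3-H3 came out 0.23 Å too short. Electronic energies include no zero-point energy, and a hydrogen moves in this step. The path ends with the pyridine off the carbon, and a shallow adduct in between cannot be ruled out at the reference level.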